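The trifluoromethyl member: `C[C@@:5]12[CH:4]=[CH:10][C@@H:8]([C:11](=O)[O:1]1)[CH:9]=[C:7]2C(F)(F)F>>C[c:5]1[cH:4][cH:10][cH:8][cH:9][c:7]1C(F)(F)F.O=[C:11]=[O:1]`

The methylthio member: `CS[C:7]1=[CH:9][C@H:8]2[CH:10]=[CH:4][C@:5]1(C)[O:1][C:11]2=O>>CS[c:7]1[c:5](C)[cH:4][cH:10][cH:8][cH:9]1.O=[C:11]=[O:1]`

The two reactions drawn here belong to one class: read from left to right, each is a retro-Diels-Alder loss of carbon dioxide from the bicyclic adduct of a 2-pyrone and an alkyne.

Same in both: the bicyclic core and every label on it. C5 and C8 are the bridgeheads, and three bridges join them: C4 and C10 with a double bond between them, C7 and C9 with a double bond between them, and the ester bridge of O1 and C11, where C11 carries the carbonyl oxygen. C5 also bears a methyl group, and C8 bears a hydrogen. Two bonds break in each reaction, C8-C11 and C5-O1, and none forms as drawn. The ester bridge leaves as carbon dioxide, and O1-C11 gains double-bond character on the way. The one change is the group on C7: a trifluoromethyl group in the trifluoromethyl member, a methylthio group, attached through sulfur, in the methylthio member. C7 belongs to neither breaking bond. It sits next to C5, one end of C5-O1, and C9 stands between it and C8. The other product of each member is a benzene ring built from C4, C5, C7, C8, C9 and C10, with the methyl group on C5 and the varied group on the neighbouring C7.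

Gaps of 1.0 kcal/mol or less are left uncalled; the geometries come from B3LYP-D3(BJ)/def2-SVP for both levels; all barriers here are electronic energies in the gas phase; a barrier means, for both members, the height above the reactant at its lowest located minimum. At B3LYP-D3(BJ)/def2-SVP one finds a barrier of 12.5 kcal/mol for the trifluoromethyl member and of 14.0 kcal/mol for the methylthio member; between the two lies a gap of 1.5 kcal/mol, the trifluoromethyl member being the lower. At B3LYP-D3(BJ)/def2-TZVP the calculation gives 10.8 kcal/mol for the trifluoromethyl member and 12.2 kcal/mol for the methylthio member: the two lie 1.4 kcal/mol apart, and the trifluoromethyl member has the lower barrier. From B3LYP-D3(BJ)/def2-SVP to B3LYP-D3(BJ)/def2-TZVP the trifluoromethyl member's barrier moves by -1.7 kcal/mol and the methylthio member's by -1.8 kcal/mol; the methylthio member's barrier less the trifluoromethyl member's makes a gap of +1.5 kcal/mol before the change and of +1.4 kcal/mol after, a move of 0.1 kcal/mol. Over 329 counted pairs, made of 247 reactions of this class, by size, the median move is 1.6 kcal/mol for a barrier and 0.2 kcal/mol for a gap, and eight gaps of ten move by 0.3 kcal/mol or less; where the gap is called at B3LYP-D3(BJ)/def2-SVP, in 129 pairs, the order holds at B3LYP-D3(BJ)/def2-TZVP in 111, turns in none and is too close to call in 18; this pair is one of those counted. When a further pair of the class is taken up, the estimate of the gap at B3LYP-D3(BJ)/def2-TZVP is the gap at B3LYP-D3(BJ)/def2-SVP, to within 0.3 kcal/mol in eight cases of ten; a barrier by itself moves by 1.6 kcal/mol in the median, at least twice as far as a gap (0.2 kcal/mol); how true either level is lies outside these numbers. With 0.1 kcal/mol, the move of this pair's gap lies within the allowance of 0.3 kcal/mol; the order of the two holds, with the trifluoromethyl member the lower at B3LYP-D3(BJ)/def2-SVP as at B3LYP-D3(BJ)/def2-TZVP.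

How often such an estimate holds was counted on some computed cases of the class; for further cases it may hold less often.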